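`C/[N+:2]([CH2-:9])=[CH:8]\C#N.COC(=O)[CH:3]=[CH2:6]`

Two carbon-carbon bonds have to be made: C8-C3 forms and C9-C6 forms. No bond of either partner is broken outright. The reaction is `C/[N+:2]([CH2-:9])=[CH:8]\C#N.COC(=O)[CH:3]=[CH2:6]>>COC(=O)[C@@H:3]1[C@H:8](C#N)[N:2](C)[CH2:9][CH2:6]1`. The first partner, `C/[N+:2]([CH2-:9])=[CH:8]\C#N`, carries a positive formal charge on N2 and a negative formal charge on the methylene carbon C9. N2 also holds a methyl group and is drawn with a double bond to C8, and C8 bears the cyano group. The second partner, `COC(=O)[CH:3]=[CH2:6]`, is an alkene whose carbon C3 carries the methyl ester group, while C6 is an unsubstituted methylene end. In the product, `COC(=O)[C@@H:3]1[C@H:8](C#N)[N:2](C)[CH2:9][CH2:6]1`, the atoms C3, C8, N2, C9 and C6 are joined into a saturated ring of five members. The cyano group and the ester group stand on neighbouring ring carbons, and N2 is neutral. Within the alkene, C3-C6 drops to a single bond, as does N2-C8 within the first partner. The arrangement at the saddle point is endo, with the ester partner s-cis.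

The drawn structures leave several things open. Is there an intermediate between the partners and the ring? Where on the path does the transition state lie, and how high is it? How far has each of the two new bonds come at a given point?

The stages come up at the outset, and the calculation finds that the path runs in one stage. An energy needs a convention: barriers are counted from the complex of the two partners; unless something else is named they are given in electronic energy, in the gas phase, at B3LYP-D3(BJ)/def2-SVP. A measure of bonding needs one too: the bond orders are of Wiberg's kind, in the IAO basis and the charges are IAO charges.

As for the position of the saddle point, the transition state comes at 25% of the stretch of the path in which the bonds change. In terms of the bonds themselves, judged by how far the bond changes have come, the transition state is early. The climb to that point is a barrier in electronic energy above the complex of the two partners at B3LYP-D3(BJ)/def2-SVP in the gas phase that comes to 2.1 kcal/mol. A single-point energy on the same geometry gives a barrier in electronic energy above the complex of the two partners at ωB97M-V/def2-TZVP//B3LYP-D3(BJ)/def2-SVP in the gas phase that comes to 3.5 kcal/mol.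

Beyond the saddle point the things to look at are the two carbon-carbon distances and their bond orders. In the middle of the stretch, at 50% of the stretch of the path in which the bonds change the electronic energy at B3LYP-D3(BJ)/def2-SVP in the gas phase is 4.2 kcal/mol below the complex of the two partners, with C8-C3 at 2.42 Å (bond order 0.37), C9-C6 at 1.89 Å (0.71).

How far along does each new bond pass the midpoint of its own change? For the bond at the unsubstituted ends, C9-C6 reaches half of its change at 39% of the stretch of the path in which the bonds change. For the bond between the two substituted carbons, C8-C3 reaches half of its change at 63% of that stretch.

What remains is the product end of the path. The question there is how close each distance stands to that of a ring bond, and what the energy has become. The computed path shows that at 96% of the stretch of the path in which the bonds change the electronic energy at B3LYP-D3(BJ)/def2-SVP in the gas phase is 32.2 kcal/mol below the complex of the two partners, with C8-C3 at 1.80 Å (bond order 0.80), C9-C6 at 1.56 Å (0.97).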